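What did the forecaster have in hand? The drawn structures, the list of bonds that change, the method and the medium. No energy, no length, no bond order. I start from the same place.

The reactant is `O=NCCCO`. With labels it reads `O=[N:3][CH2:1][CH2:5][CH2:9]O`. A nitroso group sits on C1. A chain runs from C1 through C5 to C9. C9 carries the hydroxyl group. The products are `O=[N:3][CH2:9]O` and `[CH2:1]=[CH2:5]`. I go through the bonds one at a time. C9-N3 forms. C9-C5 breaks. C1-N3 breaks. C1 and C5 leave as the alkene. The nitrogen ends up on the carbon that bears the hydroxyl group. The reacting atoms N3, C1, C5 and C9 make a ring of four atoms at the transition state.

Now the forecast. The forecaster pictured the nitrogen shifting across the two-carbon fragment as that fragment is expelled. The forecaster reasoned that such a four-centre shift along a saturated chain would have no favourable orbital pathway. It reasoned that two sigma bonds should be largely broken before the new bonds could pay anything back, so the barrier should be very high. The forecaster thought the hydroxyl group on C9 might steady some positive character there, but it thought this help would be slight. On the energy balance, the forecaster argued that a sigma bond would be traded for a weaker pi bond, so the step should cost energy. From that cost it inferred that the transition state would be late. Both C9-C5 and C9-N3 were expected to be stretched there. The forecaster judged that C9-N3 should be the shorter of the two, since the product bond of that kind was thought to be shorter than a carbon-carbon bond.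

I commit to checking geometry before energy. I take the forming bond. The optimised saddle point has C9-N3 measuring 2.00 Å at the transition state, on the way to C9-N3 measuring 1.50 Å at the product end of the path. On that distance, the blind forecast of 2.05 Å for C9-N3 at the transition state is 0.05 Å longer than the calculated value and counts as a hit.

Next, the chain bond that breaks. It starts with C9-C5 measuring 1.54 Å at the reactant end of the path, and the saddle point shows C9-C5 measuring 2.40 Å at the transition state. The forecast of 2.15 Å for C9-C5 is 0.25 Å shorter than the calculated value.

The third bond of the ring completes the geometry. The calculation finds C1-N3 measuring 1.48 Å at the reactant end of the path and then C1-N3 measuring 1.62 Å at the transition state.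

Lengths alone do not tell me how far each bond has come. I need bond orders, and a convention for them: bond orders are Wiberg bond orders in the IAO basis and charges are IAO charges, at B3LYP-D3(BJ)/def2-SVP. Bond by bond, C9-C5 has made 72% of its change in bond order at the transition state, and C9-N3 has made 48% of its change in bond order. For the old bond to nitrogen, C1-N3 has made 23% of its change in bond order. The guess that both sigma bonds would be largely broken first does not hold for C1-N3, which lags behind the forming C9-N3. I also note that the bond order of C9-C5 at the transition state, 0.28, is smaller than that of C1-N3, 0.76. The alkene carbons show a C1-C5 bond order of 1.18 at the transition state. As for the average, on average the three forming and breaking bonds stand at 48% of their change in bond order. Where the saddle point lies on the path: the blind forecast that the transition state would be late does not hold: the saddle point is central.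

One more look at the motion itself. The saddle point carries a single imaginary frequency of 478i cm-1. Within that mode, C9-N3 makes up 46% of the stretching of the three forming and breaking bonds in the imaginary mode, and C9-C5 makes up 45% of the stretching of the three forming and breaking bonds in the imaginary mode. I add that the path runs in one stage.

Now the energies. The convention comes before any value: barriers are counted from the minimum at the reactant end of the path; unless something else is named they are given in electronic energy, in the gas phase, at M06-2X/def2-TZVP//B3LYP-D3(BJ)/def2-SVP. I take the balance between the two ends, and the computed path has a reaction energy in electronic energy between the minima at the two ends of the path at M06-2X/def2-TZVP//B3LYP-D3(BJ)/def2-SVP in the gas phase that comes to 25.1 kcal/mol. Then the height of the saddle point. The climb comes out as a barrier of 72.3 kcal/mol in electronic energy above the minimum at the reactant end of the path at M06-2X/def2-TZVP//B3LYP-D3(BJ)/def2-SVP in the gas phase. Set against this number, the blind forecast of 58.0 kcal/mol for the barrier in electronic energy above the minimum at the reactant end of the path at M06-2X/def2-TZVP//B3LYP-D3(BJ)/def2-SVP in the gas phase lies 14.3 kcal/mol under the calculated value.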